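`C[C:2](N)([CH:6]=O)[NH2:4]`

Note to self, one saddle point to keep straight. Reading the drawing: C2 carries four groups, namely a methyl group, two amino nitrogens, one of them N4, and the formyl carbon C6, and N4 holds the hydrogen H4: `C[C:2](N)([CH:6]=O)[NH2:4]>>[H]/[N:4]=[C:2](/C)N.O=[CH2:6]`. A carbon-hydrogen bond forms, a carbon-carbon bond breaks, a hydrogen-nitrogen bond breaks and a carbon-nitrogen single bond becomes a double bond: this step and the other members of its class, steps that start from one molecule, taken from two public data sets and computed anew, share this pattern of bonds. Of a structure only the changing bonds, and which of them have an atom in common, decide on membership; 9 non-hydrogen atoms is the largest member's size. The reactant is an aldehyde with both amino groups on the carbon next to the carbonyl. C6 is the aldehyde carbon, bearing its oxygen and one hydrogen. C2 bears no hydrogen of its own, while N4 bears two, H4 being one of them. In this one step N4-H4 breaks and C6-H4 forms. C2-C6 breaks as well, which splits the molecule in two, and C2-N4 rises to a double bond. At the saddle point the reacting atoms C2, N4, H4 and C6 form a ring of four atoms. Two molecules result: formaldehyde, whose carbon C6 now bears the former H4 beside its original hydrogen and oxygen, and acetamidine, in which C2 has its new double bond to N4, and N4 keeps one hydrogen. The two barriers are taken from the minimum at the reactant end of the path; one level serves throughout, B3LYP-D3(BJ)/def2-SVP in the gas phase, for geometries and harmonic frequencies too; in this class one molecule passes through the saddle point. The zero-point energy is the vibrational energy left at absolute zero; the saddle point's share less the starting point's is added to the electronic barrier. With zero-point energy the barrier of this step reads 76.3 kcal/mol, in electronic energy 79.6 kcal/mol: they differ by the correction, -3.3 kcal/mol. 163 of this class's steps give a median correction of -5.1 kcal/mol; their middle four fifths span -6.6 kcal/mol to -3.5 kcal/mol; the step told here lies over that range. To estimate a further step of this class, take 5.1 kcal/mol off its electronic barrier and expect to be within 1.6 kcal/mol, as for at least four in five counted steps. Checked on this step itself: 74.5 kcal/mol from the rule, 76.3 kcal/mol from the calculation, a distance of 1.8 kcal/mol, outside the margin.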